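In `Nc1c[n:8][cH:6]o1` the reacting carbon C6 sits in a five-membered ring between the ring nitrogen N8 and the ring oxygen, and it carries the hydrogen H6. N8 has no hydrogen of its own. The amino group stands on a ring carbon next to the oxygen, on the other side of the ring from C6. The product `Nc1c[nH:8][c-:6][o+]1` keeps the ring and all its heavy atoms; as drawn, C6 bears a negative formal charge and the oxygen a positive one.

Which bonds must change? The labelled reaction is `Nc1c[n:8][cH:6]o1>>Nc1c[nH:8][c-:6][o+]1`. C6-H6 breaks. N8-H6 forms. C6 and N8 are direct neighbours, so H6 moves from one atom to the adjacent one, and the three reacting atoms make a ring of three at the transition state.

What would one expect from the drawing alone? The forecaster reasoned that a hydrogen bridging two neighbouring ring atoms at an acute angle should be costly whatever the substituents. It thought that the two heteroatoms flanking C6 would help the emerging carbon centre somewhat. It reasoned that the amino group would make N8 slightly readier to take up H6, but that this group should be too remote from C6 to matter there. From this the forecaster expected a high barrier. The forecaster judged that the product would lie well above the reactant, so it expected a transition state close to the product in shape. It expected the bond from carbon to hydrogen to weaken ahead of the growth of the bond to nitrogen. The forecaster pictured a single saddle, and it expected a smooth descent on both sides with no intermediate.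

Two conventions come before the numbers. Throughout, by bond order is meant the Wiberg bond order in the IAO basis. As for energies, barriers are counted from the minimum at the reactant end of the path; unless something else is named they are given in electronic energy, in the gas phase, at B3LYP-D3(BJ)/def2-SVP.

Where do H6 and its two partners stand on the way up? The thing to watch is the distance of H6 from each of them: 25% into the stretch of the path in which the bonds change, the electronic energy at B3LYP-D3(BJ)/def2-SVP in the gas phase stands at 62.0 kcal/mol above the minimum at the reactant end of the path; N8-H6 is 1.45 Å long (bond order 0.17), C6-H6 is 1.21 Å long (0.72).

How high is the top? The calculation gives a 70.5 kcal/mol barrier in electronic energy above the minimum at the reactant end of the path at B3LYP-D3(BJ)/def2-SVP in the gas phase. On the same geometries it gives a 68.3 kcal/mol barrier in electronic energy above the minimum at the reactant end of the path at ωB97M-V/def2-TZVP//B3LYP-D3(BJ)/def2-SVP in the gas phase. On the height, the blind forecast of 70.0 kcal/mol for the barrier in electronic energy above the minimum at the reactant end of the path at B3LYP-D3(BJ)/def2-SVP in the gas phase came out 0.5 kcal/mol too low, which counts as a hit.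

Where along the bond changes does this top lie? According to the calculation, the transition state lies at 48% of the stretch of the path in which the bonds change. On its position, the blind forecast that the transition state would be late does not hold: judged by how far the bond changes have come, the transition state is central.

How do the two bonds compare at that place? In the calculation, C6-H6 and N8-H6 are about equally far along at the transition state. On the sequence, the blind forecast that C6-H6 would change before N8-H6 along the path stays open: the calculation does not settle it.

What does the molecule look like on the product side? Again the two distances of H6 are the thing to look at: 76% into the stretch of the path in which the bonds change, the electronic energy at B3LYP-D3(BJ)/def2-SVP in the gas phase stands at 60.5 kcal/mol above the minimum at the reactant end of the path; N8-H6 is 1.08 Å long (bond order 0.74), C6-H6 is 1.56 Å long (0.14).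

Does anything interrupt the path between its two ends? On its shape, the blind forecast that the path would run in one stage holds: the path runs in one stage.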